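What has to change in `C[C@H:9]1[C:5](=O)[NH:2][C@@H:8]1O` for it to fall apart into `C/[CH:9]=[CH:8]/O` and `O=[C:5]=[NH:2]`? The reactant is a ring of four atoms, C9, C5, N2 and C8. C9 bears a methyl group, C8 a hydroxyl group, and C5 is the carbon of the amide. Two ring bonds are cut: C9-C5 breaks and C8-N2 breaks. The two ring bonds that stay take up what is set free: C8-C9 rises to a double bond, and N2-C5 rises to a double bond. At the transition state the reacting atoms form a ring of four atoms. Which other reactions change the same bonds, and what can they tell about this one before anything is known of its own saddle point?

What makes these reactions one class: C9-C5 and C8-N2 break, and C8-C9 and N2-C5 change their bond order; one reactant molecule; the RGD1 data set, computed anew at B3LYP-D3(BJ)/def2-SVP. Nothing else is shared by rule. The numbers of the class are counted over the 40 reactions of this class from the RGD1 data set that we have computed anew, each with a path of our own that joins its two ends.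

A sceptic asks next how good such a collection is as a predictor of its own members. An energy is now needed, and its convention comes with it: unless something else is named, an energy here is an electronic energy at ωB97M-V/def2-TZVP on geometries from B3LYP-D3(BJ)/def2-SVP in the gas phase, and a barrier is counted from the minimum at the reactant end of the path. Tested on itself, the card shows a mean absolute error of 11.5 kcal/mol for the card's own estimate of the barrier in electronic energy (the median of the other members), each member left out in turn. How often does it land close? In that same test, for 5% of the members the left-out estimate lies within two kcal/mol of the calculated barrier.

With that warning in hand, where does the anchor lie? The count over these reactions yields a median barrier of the class of 51.0 kcal/mol in electronic energy above the minimum at the reactant end of the path. Beside it stands a median reaction energy of the class of 22.0 kcal/mol in electronic energy. These are numbers of a collection; they are not this reaction's own energies.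

What does the card say for the ring drawn above? Held against the later result, the class card's estimate of 51.8 kcal/mol for the barrier in electronic energy above the minimum at the reactant end of the path at ωB97M-V/def2-TZVP//B3LYP-D3(BJ)/def2-SVP in the gas phase, made without this reaction, came out 7.5 kcal/mol too high.

What is this reaction's own climb? The path through its saddle point has a barrier of 44.3 kcal/mol in electronic energy above the minimum at the reactant end of the path at ωB97M-V/def2-TZVP//B3LYP-D3(BJ)/def2-SVP in the gas phase. And what do the fragments cost against the ring? The two ends of the path are separated by a reaction energy of 11.8 kcal/mol in electronic energy between the minima at the two ends of the path at ωB97M-V/def2-TZVP//B3LYP-D3(BJ)/def2-SVP in the gas phase.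

The lengths remain. How stretched are the two breaking bonds where the energy peaks? For the carbon-carbon bond the card has a median C9-C5 length of 1.87 Å at the transition states of the class. For the carbon-nitrogen bond its spread runs from a 10th-percentile C8-N2 length of 1.61 Å to a 90th-percentile C8-N2 length of 2.51 Å. Applied to this ring, the class card's estimate of 1.89 Å for C9-C5 at the transition state, made without this reaction, came out 0.21 Å too long. Likewise, the class card's estimate of 2.14 Å for C8-N2 at the transition state, made without this reaction, came out 0.25 Å too short. The optimised saddle point itself shows lengths of 1.68 Å for C9-C5 and 2.39 Å for C8-N2 at the transition state. Which of the two cuts has come further there? One more convention is needed for that question: bond orders are Wiberg bond orders in the IAO basis, at B3LYP-D3(BJ)/def2-SVP. By that measure, C8-N2 is further along than C9-C5 at the transition state. Where on the path does this point stand? According to the calculation, the saddle point is central.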